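What happens to the bonds in the step `C/[CH:3]=[CH:1]/[CH-:9][N+:2](c1c(F)c(F)c(F)c(F)c1F)=[CH2:6]>>C[C@@H:3]1[CH2:6][N:2](c2c(F)c(F)c(F)c(F)c2F)[CH:9]=[CH:1]1`, and how high is its barrier?

N2 carries a pentafluorophenyl ring and stands between C9 and the methylene end C6. As drawn, N2 has a formal positive charge and C9 a formal negative charge. C9 is joined to C1, and C1 is double-bonded to C3, which bears a methyl group. The two chain ends that meet are therefore C6, with hydrogens alone, and C3, with its methyl group.

The step drawn here, read from left to right, is a 1,5-electrocyclisation of a C-vinyl azomethine ylide.

Comparing the two sides as drawn, C6-C3 forms and closes a five-membered ring of N2, C6, C3, C1 and C9. N2-C6 drops to a single bond, C1-C3 drops to a single bond, and C9-C1 rises to a double bond. No bond breaks, and the formal charges are gone in the product. The pentafluorophenyl ring stays on N2, the methyl group stays on C3, and C3 becomes a stereocentre.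

How far has C6-C3 come at the saddle point, and what has happened to the other bonds? The path runs in one stage. The optimised saddle point has C6-C3 at 2.53 Å at the transition state, against C6-C3 at 1.55 Å at the product end of the path. Charges are IAO charges and bond orders are Wiberg bond orders in the IAO basis, at B3LYP-D3(BJ)/def2-SVP. The same structure has C6-C3 with a bond order of 0.42 at the transition state. Alongside it stand N2-C6 with a bond order of 1.22, C9-C1 with a bond order of 1.49 and C1-C3 with a bond order of 1.43. C6-C3 has made 30% of its change in bond order. This is an early transition state.

Does either chain end change its charge on the way to the saddle point? The two atoms carry -0.34 e on C6 at the reactant end of the path and -0.16 e on C3. The saddle point has -0.31 e on C6 at the transition state and -0.14 e on C3.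

How high is the barrier? Unless something else is named, an energy here is an electronic energy at ωB97M-V/def2-TZVP on geometries from B3LYP-D3(BJ)/def2-SVP in the gas phase and a barrier is counted from the minimum at the reactant end of the path. The calculation gives a 7.9 kcal/mol barrier at ωB97M-V/def2-TZVP//B3LYP-D3(BJ)/def2-SVP in the gas phase, in electronic energy, above the minimum at the reactant end of the path.

What does a continuum model of acetonitrile do to it? At B3LYP-D3(BJ)/def2-SVP, in electronic energy, the SMD (solvation model based on density) continuum model of acetonitrile in place of the gas phase moves the barrier, counted from the reactant at its lowest located minimum, by 0.2 kcal/mol: the two values count as about the same.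

Where does the step end? The closed ring stands at a reaction energy of -50.4 kcal/mol at ωB97M-V/def2-TZVP//B3LYP-D3(BJ)/def2-SVP in the gas phase, in electronic energy, between the minima at the two ends of the path.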